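`C[Si](C)(C)/[CH:7]=[CH:6]/[CH2:4][B:2](Cl)Cl>>C[Si](C)(C)[C@H:7]([CH:6]=[CH2:4])[B:2](Cl)Cl`

`FC(F)(F)c1cccc(/[CH:7]=[CH:6]/[CH2:4][B:2](Cl)Cl)c1>>FC(F)(F)c1cccc([C@@H:7]([CH:6]=[CH2:4])[B:2](Cl)Cl)c1`

The pair shown is made of two reactions of a single class: from left to right as drawn, a 1,3-borotropic shift of an allylboron compound each time.

Both reactions have one reacting frame: a boron atom, B2, carrying two chlorine atoms, and a chain of three carbons, C4, C6 and C7. On the left-hand side of each reaction stands an allylboron compound: B2 is bonded to the methylene carbon C4, C4 to C6 by a single bond, and C6 to C7 by a double bond. On the right-hand side stands an isomer in which B2 is bonded to C7, and C4 is the terminal methylene carbon of a vinyl group on C7. At boron, B2-C7 forms and B2-C4 breaks. In the carbon chain, C4-C6 rises to a double bond and C6-C7 drops to a single bond. C7 is a stereocentre on the right-hand side, bearing hydrogen, boron, the vinyl group and the varied group. That varied group is the one change from member to member. In the trimethylsilyl member it is a trimethylsilyl group, bonded to C7 through silicon. In the 3-(trifluoromethyl)phenyl member it is a benzene ring bonded to C7 through a ring carbon, with the trifluoromethyl group meta to that attachment point, away from the atoms whose bonds change. The varied group sits directly on C7, an atom whose bonds change, on both sides: at the end of the double bond on the left-hand side, and beside B2 on the right-hand side.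

The four reaction energies are electronic energies, computed for the gas phase; either member's reaction energy is a difference between the reactant and the product, each at its lowest located minimum: right-hand side less left-hand side; lower means further towards the negative; at 1.0 kcal/mol or less apart, two reaction energies are too close to call; the structures of reactants and products were optimised once, at B3LYP-D3(BJ)/def2-SVP, and both levels use them.

Taken at B3LYP/def2-SVP, the reaction energy is -1.5 kcal/mol in the trimethylsilyl member's case and 8.6 kcal/mol in the 3-(trifluoromethyl)phenyl member's; the two differ by 10.1 kcal/mol, with the trimethylsilyl member the lower.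

For the reaction energy at B3LYP-D3(BJ)/def2-SVP the calculation returns -5.6 kcal/mol for the trimethylsilyl member and 6.0 kcal/mol for the 3-(trifluoromethyl)phenyl member; the trimethylsilyl member's reaction energy is the lower of the two, by 11.6 kcal/mol.

Subtracting the trimethylsilyl member's reaction energy from the 3-(trifluoromethyl)phenyl member's gives the energy of a formal exchange: the 3-(trifluoromethyl)phenyl member's reaction forwards, the trimethylsilyl member's backwards.

The shifts from B3LYP/def2-SVP to B3LYP-D3(BJ)/def2-SVP are -4.1 kcal/mol (the trimethylsilyl member) and -2.6 kcal/mol (the 3-(trifluoromethyl)phenyl member); that takes the difference from +10.1 kcal/mol to +11.6 kcal/mol: a change of 1.5 kcal/mol.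

The count for this class covers 89 pairs built from 90 reactions: a reaction energy shifts by 2.2 kcal/mol in the median, a difference by 1.5 kcal/mol (sizes only); eight in ten differences change by 2.3 kcal/mol at most; ranking is possible at B3LYP/def2-SVP for 69 pairs: at B3LYP-D3(BJ)/def2-SVP the ranking comes out the same in 67, opposite in none, too close to call in 2; this pair was itself counted.

For a pair of the class that was not counted, take the difference as it stands at B3LYP/def2-SVP and use that value at B3LYP-D3(BJ)/def2-SVP: eight pairs out of ten stay within 2.3 kcal/mol; of the 69 ranked pairs the ranking survives in 67; for a single reaction energy the median shift is 2.2 kcal/mol, above the difference's 1.5 kcal/mol yet under two times that; the 2.3 kcal/mol reflects how the differences scatter, not how accurate either level is.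

For this pair the rule is off by 1.5 kcal/mol, a miss within the 2.3 kcal/mol that covers eight pairs in ten; and the trimethylsilyl member keeps the lower reaction energy from B3LYP/def2-SVP to B3LYP-D3(BJ)/def2-SVP.

How often such an estimate holds was counted on some computed cases of the class; for further cases it may hold less often.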